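At the reactant end of the path lie two partners, each with its bonds as drawn. The reaction reads `Cl[C:9]#[N+:8][O-:1].CC(C)(C)[C:6](C1CC1)=[S:7]>>CC(C)(C)[C@@:6]1(C2CC2)[O:1][N:8]=[C:9](Cl)[S:7]1`.

One partner is `Cl[C:9]#[N+:8][O-:1]`. Its carbon C9 carries a chlorine and a triple bond to N8, and N8 is bonded to O1. The formal charges are plus on N8 and minus on O1. The other partner is `CC(C)(C)[C:6](C1CC1)=[S:7]`. Its carbon C6 carries a tert-butyl group and a cyclopropyl group, and it is double-bonded to S7.

The step drawn here, read from left to right, is a 1,3-dipolar cycloaddition of a nitrile oxide to a thiocarbonyl group.

Two bonds form: C9-S7 joins the chlorine-bearing carbon to the sulfur, and O1-C6 joins the oxygen to the carbon that holds both alkyl groups. S7-C6 drops to a single bond. The drawing keeps O1 bonded to N8, and it shows C9-N8 as a double bond in the product, `CC(C)(C)[C@@:6]1(C2CC2)[O:1][N:8]=[C:9](Cl)[S:7]1`. That product has a ring of five atoms, made up of C6, O1, N8, C9 and S7, and it carries no formal charge. Every atom of both partners stands in it, and nothing leaves.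

Where on the path does the transition state lie? The transition state lies at 24% of the stretch of the path in which the bonds change. There the reacting atoms form a ring of five atoms.

The level is B3LYP-D3(BJ)/def2-SVP in the gas phase, the energies are given in electronic energy and a barrier is counted from the complex of the two partners, unless something else is named. By bond order is meant the Wiberg bond order in the IAO basis, by charge the IAO charge.

What energy goes with that point, and where do C9 and S7, O1 and C6 stand there? Once 24% of the stretch of the path in which the bonds change lies behind, the electronic energy at B3LYP-D3(BJ)/def2-SVP in the gas phase has come to 4.6 kcal/mol above the complex of the two partners; C9-S7 measures 2.51 Å (bond order 0.22), O1-C6 measures 2.53 Å (0.14).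

How high is the barrier of this step? The climb comes out as a barrier of 4.6 kcal/mol above the complex of the two partners, in electronic energy at B3LYP-D3(BJ)/def2-SVP in the gas phase. Beside it stands a barrier of 6.9 kcal/mol above the complex of the two partners, in electronic energy at ωB97M-V/def2-TZVP//B3LYP-D3(BJ)/def2-SVP in the gas phase.

How far has the bonding come at the transition state? The two forming bonds have made 18% of their change in bond order at the transition state, on average: by that measure (under 40% early, over 60% late) it is early; where it lies on the way, in per cent of the stretch, is another measure.

The path runs in one stage.

The atoms to watch beyond the saddle point are the same four, C9 with S7 and O1 with C6. What do C9-S7 and O1-C6 show further along the path? Once 51% of the stretch of the path in which the bonds change lies behind, the electronic energy at B3LYP-D3(BJ)/def2-SVP in the gas phase has come to 1.8 kcal/mol below the complex of the two partners; C9-S7 measures 2.18 Å (bond order 0.60), O1-C6 measures 2.23 Å (0.37).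

The path goes on beyond the point at 51% of that stretch: the energy there is still 37.5 kcal/mol above the minimum at the product end of the path. The calculation gives a -39.3 kcal/mol reaction energy between the minima at the two ends of the path, in electronic energy at B3LYP-D3(BJ)/def2-SVP in the gas phase. B3LYP-D3(BJ)/def2-SVP puts this step's reaction energy too high: on the same geometries ωB97M-V/def2-TZVP gives -49.7 kcal/mol.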